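`O=[C:8]1[CH2:7][C:4](c2cc(F)cc(F)c2)=[C:2](Cl)[CH2:1][O:6]1`

Two bonds have to be broken, C7-C8 and C1-O6, and no pair of atoms that is unbonded in the reactant has to be joined. The other changes concern bonds already present: C7-C4, C2-C1 and O6-C8 each rise to a double bond, and C4-C2 drops to a single bond. The reactant, `O=C1CC(c2cc(F)cc(F)c2)=C(Cl)CO1`, is a six-membered ring of five carbon atoms and one oxygen atom. With its labels the same molecule is `O=[C:8]1[CH2:7][C:4](c2cc(F)cc(F)c2)=[C:2](Cl)[CH2:1][O:6]1`. Going round the ring from the oxygen atom O6, one meets the carbonyl carbon C8, which carries an oxygen atom outside the ring; then the methylene carbon C7; then the two alkene carbons C4 and C2; and finally the methylene carbon C1, which is bonded to O6. O6, C8 and the carbonyl oxygen atom thus make up an ester group built into the ring. C4 bears a phenyl ring with fluorine atoms at both meta positions, and C2 bears a chlorine atom, so the two substituents sit on neighbouring ring atoms. C7 and C1 carry two hydrogen atoms each and no other group. Two molecules come out of the one ring. C8, O6 and the carbonyl oxygen atom leave as carbon dioxide, `O=C=O`. The remaining four ring atoms stay joined as an open chain running C1, C2, C4, C7, which is the diene `Fc1cc(F)cc([C:4](=[CH2:7])[C:2](Cl)=[CH2:1])c1`. C1 and C7 are its two methylene ends, each still with its two hydrogen atoms. The chlorine atom stays on C2 and the difluorophenyl group stays on C4, so both substituents end up on the two inner carbons of the diene.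

38 reactions that we have computed ourselves make up a card of this reaction's class: each, as drawn, a retro-hetero-Diels-Alder loss of carbon dioxide from a 3,6-dihydro-2-pyranone to a diene, each with a path that joins its two ends; all of them start from a 3,6-dihydro-2-pyranone with groups at positions 4 and 5, and have an aryl or hetaryl group as their varied group; the card was counted without this reaction, of which the same holds. At ωB97M-V/def2-TZVP//B3LYP-D3(BJ)/def2-SVP in the gas phase, all energies are electronic; a barrier counts from the minimum at the reactant end of the path. The card's barriers have a median of 44.5 kcal/mol, which is the card's estimate for this reaction; eight of ten lie between 43.0 kcal/mol and 48.5 kcal/mol. The card's test on itself: each member is left out in turn and given the median of the others; the mean absolute error is 1.7 kcal/mol, and 71% of the estimates lie within two kcal/mol. This reaction's calculated barrier is 46.1 kcal/mol. That lies inside the span of the card's middle eight tenths. The estimate missed by 1.6 kcal/mol, too low; that is about as large as the card's mean error of 1.7 kcal/mol. At the saddle point, C7-C8: between 1.70 Å and 1.78 Å in eight of ten of the card's reactions, 1.75 Å in their median, which is the estimate, 1.74 Å in the calculation, 0.01 Å apart; C1-O6: between 2.17 Å and 2.25 Å in eight of ten of the card's reactions, 2.22 Å in their median, which is the estimate, 2.21 Å in the calculation, 0.01 Å apart. The saddle point is central, judged by how far the bond changes have come.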